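`O=[S:8]1(=O)[CH2:7][CH:4]=[C:6](c2ncco2)[C@@H:5]1c1ccccc1`

Exam question: how high is the barrier of the step below at each of three levels of theory, what is its reaction energy at each, and how far does each barrier stand from the one at the level of the optimised structures?

The answer starts from the drawn ring. It has five members, and S8, which carries two oxo oxygens, sits between C5 and C7. C5 bears a phenyl group and a hydrogen, and C7 is a methylene group. C6, the neighbour of C5, bears an oxazole ring, attached through the ring carbon between nitrogen and oxygen. C4, the neighbour of C7, bears one hydrogen, and C4 and C6 are drawn with a double bond between them. The step is `O=[S:8]1(=O)[CH2:7][CH:4]=[C:6](c2ncco2)[C@@H:5]1c1ccccc1>>O=[S:8]=O.c1ccc(/[CH:5]=[C:6](/c2ncco2)[CH:4]=[CH2:7])cc1`. The step drawn here, read from left to right, is a cheletropic loss of sulfur dioxide from a 3-sulfolene to a diene.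

Reading the two sides against each other, C7-S8 breaks and C5-S8 breaks. C7-C4 rises to a double bond, C6-C5 rises to a double bond, and C4-C6 drops to a single bond. In the diene, the phenyl group stands on C5 and the oxazole ring on C6.

The saddle point and the minima on both sides were optimised at B3LYP-D3(BJ)/def2-SVP, and each other level named here is a single point on those structures. What does the step cost at the level of these structures, and what do the two other levels give? The level is B3LYP-D3(BJ)/def2-SVP in the gas phase and the energies are given in electronic energy, unless something else is named; a barrier is counted from the reactant at its lowest located minimum. The step has a barrier in electronic energy above the reactant at its lowest located minimum at B3LYP-D3(BJ)/def2-SVP in the gas phase that comes to 19.1 kcal/mol. Its two sides are separated by a reaction energy in electronic energy between the separate, relaxed molecules of the two sides at B3LYP-D3(BJ)/def2-SVP in the gas phase that comes to 9.2 kcal/mol.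

The second level has the same functional with another basis set. What are the numbers there? The calculation now places the saddle point at a barrier in electronic energy above the reactant at its lowest located minimum at B3LYP-D3(BJ)/6-31G(d)//B3LYP-D3(BJ)/def2-SVP in the gas phase that comes to 21.5 kcal/mol. For the two sides of the step it has a reaction energy in electronic energy between the separate, relaxed molecules of the two sides at B3LYP-D3(BJ)/6-31G(d)//B3LYP-D3(BJ)/def2-SVP in the gas phase that comes to 11.9 kcal/mol. As for the shift, going from B3LYP-D3(BJ)/def2-SVP to B3LYP-D3(BJ)/6-31G(d)//B3LYP-D3(BJ)/def2-SVP, in electronic energy in the gas phase, raises the barrier, counted from the reactant at its lowest located minimum, by 2.3 kcal/mol.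

The third level shares its basis set with the second level and has another functional. What are the numbers at this third level? The saddle point stands at a barrier in electronic energy above the reactant at its lowest located minimum at M06-2X/6-31G(d)//B3LYP-D3(BJ)/def2-SVP in the gas phase that comes to 28.7 kcal/mol. The two sides of the step are separated by a reaction energy in electronic energy between the separate, relaxed molecules of the two sides at M06-2X/6-31G(d)//B3LYP-D3(BJ)/def2-SVP in the gas phase that comes to 15.3 kcal/mol. As for the shift, going from B3LYP-D3(BJ)/def2-SVP to M06-2X/6-31G(d)//B3LYP-D3(BJ)/def2-SVP, in electronic energy in the gas phase, raises the barrier, counted from the reactant at its lowest located minimum, by 9.6 kcal/mol.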